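At the reactant end of the path, before any bond has started to change, the molecule is `Cl[C]Cc1ccccc1Cl`, a two-carbon chain attached to a benzene ring that also bears a chlorine atom. With its reacting atoms labelled, the whole step is `Clc1ccccc1[CH2:8][C:6][Cl:7]>>Clc1ccccc1/[CH:8]=[CH:6]\[Cl:7]`. As drawn, from left to right, this step is a 1,2-shift of hydrogen in a singlet carbene.

The carbene centre is C6. In the reactant it has two neighbours, Cl7 and C8, and it bears no hydrogen. C8 is a methylene carbon: it holds H8, a second hydrogen that carries no label, C6 and one carbon of the benzene ring. The ring has six carbons and two substituents, the chain and a chlorine atom on the ring carbon next to the one that carries the chain. That ring chlorine is a different atom from Cl7 and has no label. The carbene carbon therefore bears a chlorine atom, and its neighbour bears an aryl group with an ortho chlorine.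

H8 is the atom that moves. The H8-C6 bond forms and the H8-C8 bond breaks. C6 and C8 are directly bonded, so H8 travels between neighbouring atoms. C8-C6 rises to a double bond. Counted by neighbours, C6 goes from two to three and C8 from four to three. The product is the alkene `[Cl:7]/[CH:6]=[CH:8]\c1ccccc1Cl`, and the two structures are isomers. In it C6 bears Cl7 and the former H8, while C8 bears the unnamed hydrogen and the aryl group. Cl7 is bonded to C6 in both drawn structures, and the aryl group stays on C8 with its ring chlorine in the same place. The bonds of the benzene ring stand outside the list of bonds that change, and so does the bond to the ring chlorine. The reacting atoms are thus C6, C8 and H8, with the hydrogen passing from one carbon to the other. Where along the path between these two structures does the saddle point lie?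

At B3LYP-D3(BJ)/def2-SVP in the gas phase: electronic energies, counted from the minimum at the reactant end of the path; a bond's progress is the share made of its change in Wiberg bond order between the path's two ends. The barrier comes to 11.5 kcal/mol, the reaction energy to -59.6 kcal/mol. At the saddle point H8-C6 measures 1.33 Å (bond order 0.43) and H8-C8 measures 1.30 Å (bond order 0.46). There the two forming and breaking bonds have come 45% of their way on the mean; in its class, 74 steps computed alike, the median is 48% and eight of ten lie between 38% and 52%: this step lies inside that span. Halved at the median of their reaction energies, -53.6 kcal/mol, these steps show a median of 44% at the saddle points of the more downhill half and of 51% in the other half: in this class the bonds have come less far at the saddle points of the more downhill steps; this step is of the more downhill half. Three classes, computed alike and ordered by their median reaction energies, each with that median and, behind it, the median of how far the bonds have come at its saddle points: this step's class, 74 steps: -53.6 kcal/mol, 48%; a [2,3]-sigmatropic rearrangement of an allylic sulfoxide or selenoxide (the Mislow-Evans type), 43 steps: -10.6 kcal/mol, 45%; a loss of dihydrogen from a five-membered ring (a 1,4-elimination across the ring), 159 steps: +9.0 kcal/mol, 47%. On a next step of this step's class allow for 10 points to either side of the class's median: eight of ten or more of its steps lie within that; less far the more downhill that next step is. At the more reliable ωB97M-V/def2-TZVP the median reaction energy for the [2,3]-sigmatropic rearrangement of an allylic sulfoxide or selenoxide would be about -2 kcal/mol in place of -10.6 kcal/mol. By experiment, the equilibrium between an allylic sulfoxide and its sulfenate usually lies on the side of the sulfoxide.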